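`[H]/[O+:1]=[C-:7]\[CH:8]1C(O)=CC[C:3]1=O`

The bonds change in a ring of three atoms: C7, C8 and C3. In the starting material `[H]/[O+:1]=[C-:7]\[CH:8]1C(O)=CC[C:3]1=O`, C7 hangs outside a five-membered ring as the carbon that carries the protonated oxygen O1, and it is attached to the ring carbon C8. C8 in turn is bonded to the ketone carbon C3. In the product `O=[C:3]1CC=C(O)[CH:8]=[C:7]1[OH:1]` the ring has six members, with C7 sitting between C8 and C3 and bearing a plain hydroxyl group. So C7-C3 forms and C3-C8 breaks; the ketone carbon moves from one neighbour to the next, and the ring takes in one carbon.

Two questions come out of this drawing. How long are the old and the new bond when the ketone carbon is in mid-shift? Does one of them change ahead of the other, or is there a single event?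

At the saddle point the calculation gives 1.91 Å for C7-C3 and 1.76 Å for C3-C8 at the transition state. For scale, the calculation puts the old bond at a C3-C8 distance of 1.50 Å at the reactant end of the path, and the new one ends at a C7-C3 distance of 1.49 Å at the product end of the path. As for the sequence, along the path C3-C8 and C7-C3 change together, and along the path the bonds change in one stage.

How far has each bond come by then? A word on terms: by bond order is meant the Wiberg bond order in the IAO basis, by charge the IAO charge, at B3LYP-D3(BJ)/def2-SVP. On that count, C7-C3 has made 35% of its change in bond order at the transition state, and C3-C8 has made 43% of its change in bond order. In the calculation the transition state is early.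

What does the shift cost, and where does it end? The convention for the energies: unless something else is named, an energy here is an electronic energy at M06-2X/def2-TZVP on geometries from B3LYP-D3(BJ)/def2-SVP in the gas phase, and a barrier is counted from the minimum at the reactant end of the path. The calculation gives a barrier of 15.4 kcal/mol in electronic energy above the minimum at the reactant end of the path at M06-2X/def2-TZVP//B3LYP-D3(BJ)/def2-SVP in the gas phase. For the step as a whole it gives a reaction energy of -51.9 kcal/mol in electronic energy between the minima at the two ends of the path at M06-2X/def2-TZVP//B3LYP-D3(BJ)/def2-SVP in the gas phase.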